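The question is what one exchanged group on the alkyne does to the barrier and the transition state of its ring closure with `CC(C)/C=[S+]/[O-]`.

The single change lies at the end of the alkyne's side chain: a trifluoromethyl group in `CC(C)/[CH:7]=[S+:4]/[O-:1].FC(F)(F)C[C:3]#[CH:5]>>CC(C)[C@H:7]1[S:4][O:1][C:3](CC(F)(F)F)=[CH:5]1`, a propyl group in `CC(C)/[CH:7]=[S+:4]/[O-:1].CCCC[C:3]#[CH:5]>>CCCC[C:3]1=[CH:5][C@@H:7](C(C)C)[S:4][O:1]1`. In both members the group stands on the methylene carbon bonded to C3. Everything else is identical, the partner included. Two bonds form, C7-C5 and O1-C3, and the atoms C7, S4, O1, C3 and C5 close a ring of five atoms, while C7-S4 drops to a single bond and C3-C5 drops from a triple to a double bond. C3 is thus a reacting atom, the methylene carbon stands next to it, and the group stands on that methylene, one carbon away from C3.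

Does a change at that distance reach the barrier at all? Does it reach the new bond at C3, or the new bond at C5?

One convention covers the energies: what follows is electronic energy at ωB97M-V/def2-TZVP on geometries from B3LYP-D3(BJ)/def2-SVP in the gas phase, with each barrier counted from the separated molecules, wherever nothing else is named. From the trifluoromethyl member to the propyl member the barrier in electronic energy above the separated molecules at ωB97M-V/def2-TZVP//B3LYP-D3(BJ)/def2-SVP in the gas phase goes up by 1.3 kcal/mol, from 19.2 kcal/mol to 20.5 kcal/mol.

At the saddle point the bond to ask about is O1-C3, the new bond at the carbon next to the methylene, and then C7-C5. The optimised structures have lengths of 2.15 Å for C7-C5 and 2.26 Å for O1-C3 at the transition state of the trifluoromethyl member, and lengths of 2.14 Å for C7-C5 and 2.29 Å for O1-C3 at the transition state of the propyl member.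

How far has each bond come by then? Bond orders are Wiberg bond orders in the IAO basis, at B3LYP-D3(BJ)/def2-SVP. Set side by side, the two members are about the same in the C7-C5 distance, the share of its change in bond order that C7-C5 has made and the share of its change in bond order that O1-C3 has made, all at the transition state. As for the place on the path, the transition state is early in both members.

Where does the step end? For the ring `CC(C)[C@@H]1C=C(CC(F)(F)F)OS1` and its propyl counterpart `CCCCC1=C[C@@H](C(C)C)SO1`, the reaction energy in electronic energy between the separate, relaxed molecules of the two sides at ωB97M-V/def2-TZVP//B3LYP-D3(BJ)/def2-SVP in the gas phase for the trifluoromethyl member, -55.0 kcal/mol, and that for the propyl member, -55.2 kcal/mol, are about the same.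

One last pair of barriers remains: the barrier in electronic energy above the separated molecules at B3LYP-D3(BJ)/def2-SVP in the gas phase for the trifluoromethyl member, 8.9 kcal/mol, is lower than that for the propyl member, 10.1 kcal/mol.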